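Which groups sit on the reacting atoms in `CC(=O)[N-:5]/[N+:2](C)=[N:4]/C1CC1.C[CH:7]=[CH2:9]>>CC(=O)[N:5]1[N:2](C)[N:4](C2CC2)[C@@H:7](C)[CH2:9]1`? The first reactant, `CC(=O)[N-:5]/[N+:2](C)=[N:4]/C1CC1`, is a chain of three nitrogens. N5 at one end bears the formal negative charge and carries an acetyl group. N2 in the middle bears the formal positive charge and carries a methyl group. N4 at the other end is joined to N2 by a double bond and carries a cyclopropyl group. The second reactant, `[CH2:9]=[CH:7]C`, is an alkene: C7 carries a methyl group and one hydrogen, and C9 is a methylene end.

Which atoms are bonded in the product? The drawing of `CC(=O)[N:5]1[CH2:9][C@H:7](C)[N:4](C2CC2)[N:2]1C` settles it. N4, with its cyclopropyl group, is bonded to C7, with its methyl group. N5, with its acetyl group, is bonded to C9. Each end of the nitrogen chain now holds one carbon of the alkene.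

What ring results? The product holds a five-membered ring of three nitrogens and two carbons. The carbon-oxygen double bond of the acetyl group and the three-membered ring of the cyclopropyl group are drawn unchanged on both sides.

Which bonds change? N4-C7 and N5-C9 form in the same step. N4-N2 drops to a single bond, and C7-C9 drops to a single bond. The formal charges on N5 and N2 are gone in the product as drawn. C7 carries four different groups there and is drawn as a defined stereocentre. The transition state of this step is endo.

How high is that transition state?

No structure was relaxed in a solvent: each number there rests on single points at the gas-phase geometries and is set against the gas phase; energies are electronic, at B3LYP-D3(BJ)/def2-SVP, the barrier counted from the complex of the two partners; 0.5 kcal/mol or less counts as about the same. For this step the calculation finds a barrier of 14.3 kcal/mol in the gas phase.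

The conductor-like model raises the barrier by 2.0 kcal/mol in acetonitrile and raises it by 1.1 kcal/mol in toluene. SMD raises the barrier by 1.9 kcal/mol in acetonitrile and raises it by 0.9 kcal/mol in toluene. Which of the two continuum models is used, the conductor-like one or SMD, moves the barrier by no more than 0.5 kcal/mol for either solvent.

Charges are IAO charges. The labelled atoms are N2, N4 and N5 of the nitrogen chain and C7 and C9 of the alkene; at them N4-C7 and N5-C9 form, N4-N2 drops to a single bond and C7-C9 drops to a single bond. Signs aside, the labelled atoms bear 0.30 e less charge at the transition state than at the reactant end of the path. Of every 100 steps computed alike whose labelled atoms bear over 0.10 e less charge, signs aside, at the transition state, acetonitrile in the conductor-like model lowers the barrier in 31, leaves it about the same in 35 and raises it in 34: this step is one of the 34 with the higher barrier; in SMD acetonitrile raises this step's barrier.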